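Let us start with what the forecaster could see and what it could not. It had the two drawn molecules, the list of bonds that change, the method and the question. It had no energy, no length and no bond order from the calculation. On the board we draw the same thing: `[CH2:9]=[N+:3]=[N-:1].C[C:7]1=[CH:6]C1>>C[C@@:7]12C[C@@H:6]1[CH2:9][N:3]=[N:1]2`. To fix names, partner A is `[CH2:9]=[N+:3]=[N-:1]`, which bears N1, N3 and C9, and partner B is `C[C:7]1=[CH:6]C1`, which bears C6 and C7. Partner A is a chain of three atoms, with C9 as a methylene end and N1 at the other end. Partner B is a ring of three carbons with a double bond between C6 and C7, and C7 carries the methyl group. In the product, C9-C6 forms and N1-C7 forms, so a new ring of five atoms is fused onto the small carbon ring.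

Now the reasoning from the structures alone. The forecaster reasoned that turning the two trigonal ring carbons into tetrahedral ones should release a great deal of energy. From that release it expected a transition state that comes early. It also expected a barrier below that of the same addition to an ordinary alkene. The forecaster thought the barrier should still be there because partner A would have to bend and give up some of its delocalisation. On the two new bonds, the forecaster argued that the carbon end of partner A would be the more reactive end and that it would meet the ring carbon without the methyl group. It therefore expected the carbon-carbon contact to be the shorter one at the saddle point, and it expected the nitrogen-carbon contact at the methyl-bearing carbon to be the longer one.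

We turn to the calculation, geometry before energy. At the saddle point the reacting atoms form a ring of five atoms, and the vibrational analysis shows a single imaginary frequency of 458i cm-1. The optimised structure has C9-C6 at 2.30 Å at the transition state. On this distance, the forecast of 2.20 Å for C9-C6 was 0.10 Å too short, which counts as a hit. The other contact appears as N1-C7 at 2.42 Å. The forecast of 2.45 Å for N1-C7 was 0.03 Å too long, which counts as a hit.

How far have the bonds come at that point? A word on definitions: bond orders are Wiberg bond orders in the IAO basis and charges are IAO charges, at B3LYP-D3(BJ)/def2-SVP. By that measure we find C9-C6 with a bond order of 0.29 at the transition state and N1-C7 with a bond order of 0.21. Averaged over both, the two forming bonds have made 24% of their change in bond order on average. As for where the saddle point lies, the blind forecast that the transition state would be early holds: the transition state is early.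

What remains is the height. Our convention: unless something else is named, an energy here is an electronic energy with zero-point energy at ωB97X-D/def2-TZVP on geometries from B3LYP-D3(BJ)/def2-SVP in the gas phase, and a barrier is counted from the separated molecules. The climb comes out as a 15.4 kcal/mol barrier in electronic energy with zero-point energy above the separated molecules at ωB97X-D/def2-TZVP//B3LYP-D3(BJ)/def2-SVP in the gas phase. Set against that number, the blind forecast of 10.0 kcal/mol for the barrier in electronic energy with zero-point energy above the separated molecules at ωB97X-D/def2-TZVP//B3LYP-D3(BJ)/def2-SVP in the gas phase was 5.4 kcal/mol too low.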